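Start with what you can read off the drawing: `c1n[cH:1][n:3][n:7][cH:5]1.C[C:2]#[C:9]Br>>C[c:2]1[cH:5]cn[cH:1][c:9]1Br.[N:7]#[N:3]`. On the alkyne, C2 carries a methyl group and C9 carries a bromine atom. In the ring, C1 and C5 each carry a hydrogen atom. C1 stands between N3 and the ring's third nitrogen, which has no label, while C5 stands between N7 and an unlabelled ring carbon. N3 and N7 are bonded to each other.

You can count the changes directly. C5-C2 forms and C1-C9 forms, so the two alkyne carbons join the ring. C5-N7 breaks and N3-C1 breaks, so N3 and N7 leave the ring as dinitrogen. What remains on the right of the arrow is a six-membered ring with one nitrogen, the methyl group on C2 and the bromine atom on C9.

The step drawn here, read from left to right, is a Diels-Alder reaction of a triazine or pyridazine with an alkyne in which dinitrogen leaves in the same kinetic step. From the saddle point the path followed at this level leads down to the aromatic ring and dinitrogen and passes the bicyclic adduct's geometry without stopping at a minimum.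

Several questions are open for you, and each gets its answer on the way along the path. The setting, unless another is named: electronic energy, B3LYP-D3(BJ)/def2-SVP, the gas phase, with a barrier measured from the complex of the two partners. By bond order is meant the Wiberg bond order in the IAO basis.

Keep your eye on C5 and C1, the carbons that carry the four bonds drawn as forming and breaking. 1% into the stretch of the path in which the bonds change, the electronic energy at B3LYP-D3(BJ)/def2-SVP in the gas phase stands at 20.7 kcal/mol above the complex of the two partners; C5-C2 is 2.56 Å long (bond order 0.08), C1-C9 is 2.52 Å long (0.09), C5-N7 is 1.34 Å long (1.43), N3-C1 is 1.35 Å long (1.39).

Where does the transition state lie? 14% of the stretch of the path in which the bonds change lies before the transition state. The calculation finds a barrier that comes to 28.2 kcal/mol above the complex of the two partners, in electronic energy at B3LYP-D3(BJ)/def2-SVP in the gas phase. Beside it stands a barrier that comes to 30.2 kcal/mol above the complex of the two partners, in electronic energy at ωB97M-V/def2-TZVP//B3LYP-D3(BJ)/def2-SVP in the gas phase.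

How far have the four bonds come by then? At the transition state the four forming and breaking bonds stand, on average, at 19% of their change in bond order; under 40% counts as early and over 60% as late, so it is early; the per cent of the stretch measures something else, the place on the way.

Do the four bonds change together or one after the other? Along the path C1-C9 and C5-C2 change together, and along the path C5-N7 and N3-C1 change together. Set the two pairs side by side. Along the path C5-C2 changes before C5-N7, and along the path C1-C9 changes before N3-C1. For the forming pair, C5-C2 reaches half of its change at 29% of the stretch of the path in which the bonds change, and C1-C9 reaches half of its change at 26% of that stretch. For the breaking pair, C5-N7 reaches half of its change at 69% of that stretch, and N3-C1 reaches half of its change at 70% of that stretch. The path runs in two stages through a single transition state, with no minimum between them.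

Look again at C5 and C1, with C2 and C9 beside them. 26% into the stretch of the path in which the bonds change, the electronic energy at B3LYP-D3(BJ)/def2-SVP in the gas phase stands at 16.4 kcal/mol above the complex of the two partners; C5-C2 is 1.98 Å long (bond order 0.63), C1-C9 is 1.88 Å long (0.69), C5-N7 is 1.43 Å long (1.10), N3-C1 is 1.44 Å long (1.05). The point at 26% of that stretch is not the path's end: its energy stands 115.7 kcal/mol above the minimum at the product end of the path. Over the whole path the calculation gives a reaction energy of -99.3 kcal/mol between the minima at the two ends of the path, in electronic energy at B3LYP-D3(BJ)/def2-SVP in the gas phase.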